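`c1csc([C:5]#[N+:7][O-:9])c1.C[C:3](C)=[CH:2]F`

Notes to self. Ring first: follow O9, N7, C5, C2 and C3 around the five-membered ring of the product in `c1csc([C:5]#[N+:7][O-:9])c1.C[C:3](C)=[CH:2]F>>C[C:3]1(C)[O:9][N:7]=[C:5](c2cccs2)[C@H:2]1F`. As drawn, from left to right, this step is a 1,3-dipolar cycloaddition of a nitrile oxide to an alkene. Partner A is `[O-:9][N+:7]#[C:5]c1cccs1`, which bears C5, N7 and O9, and partner B is `C[C:3](C)=[CH:2]F`, which bears C2 and C3.

Reading the drawing: two bonds form, C5-C2 and O9-C3. C2-C3, drawn double in partner B, drops to a single bond. C5-N7 is drawn triple in partner A and double in the product. O9-N7 is drawn single on both sides, with formal charges on both atoms in partner A and none in the product. Now the neighbours. C5 carries the thiophene ring, C2 carries the fluorine and one hydrogen, and C3 carries two methyl groups. So the ring carbon bearing fluorine ends up joined to C5, and the carbon bearing the methyl groups ends up joined to O9.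

Open questions. Which pairing of frontier orbitals has the narrower gap? How long are the new bonds at the saddle point, and how far has each come? How high is the climb, and where does the step end?

Orbitals: the gap from the HOMO of partner A to the LUMO of partner B at B3LYP-D3(BJ)/def2-SVP, 6.9 eV, is larger than the gap from the HOMO of partner B to the LUMO of partner A at B3LYP-D3(BJ)/def2-SVP, 4.8 eV.

Geometry: the saddle point has 2.18 Å for C5-C2 and 2.37 Å for O9-C3 at the transition state. For comparison, the ring closes with a C5-C2 distance of 1.51 Å at the product end of the path and an O9-C3 distance of 1.47 Å.

For progress along each bond, note the convention: the bond orders are of Wiberg's kind, in the IAO basis and the charges are IAO charges, at B3LYP-D3(BJ)/def2-SVP. The bond order of C5-C2 at the transition state, 0.30, is larger than that of O9-C3, 0.19. C5-C2 has covered 31% of the way to its product bond order at the transition state, and O9-C3 has covered 22% of the way to its product bond order. On average the two forming bonds stand at 26% of their change in bond order. What about the bonds already present in the partners? The saddle point has a C5-N7 bond order of 2.02, a C2-C3 bond order of 1.55 and an O9-N7 bond order of 1.40.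

Does either end of O9-C3 change its charge on the way to the saddle point? O9 carries a charge of -0.37 e on O9 at the reactant end of the path and then a charge of -0.33 e on O9 at the transition state. C3 carries a charge of -0.01 e on C3 at the reactant end of the path and then a charge of 0.04 e on C3 at the transition state.

Where does this point lie between the two ends, and how many stages does the path have? This is an early transition state. The path has a single stage, and the saddle point has a synchronicity of 0.83 at the transition state.

Now the energies. Unless the sentence names something else, read every energy as electronic energy at ωB97M-V/def2-TZVP on geometries from B3LYP-D3(BJ)/def2-SVP in the gas phase and every barrier as measured from the separated molecules. For the climb, the calculation gives a 15.0 kcal/mol barrier in electronic energy above the separated molecules at ωB97M-V/def2-TZVP//B3LYP-D3(BJ)/def2-SVP in the gas phase.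

And the end of the step? The computed value for the closed ring is a -52.2 kcal/mol reaction energy in electronic energy between the separate, relaxed molecules of the two sides at ωB97M-V/def2-TZVP//B3LYP-D3(BJ)/def2-SVP in the gas phase.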